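The bonds to make and break in `COCC[S:1]C.C[C:8](=[O:3])[O:2][OH:5]>>COCC[S@:1](C)=[O:5].C[C:8]([OH:3])=[O:2]` are these: S1-O5 and H5-O3 form, O5-H5 and O5-O2 break. As drawn, from left to right, this step is an oxidation of a sulfide or thiophene at sulfur by a peracid. The sulfide is `COCC[S:1]C`. Its sulfur, S1, carries two carbon groups: a methyl group on one side, and on the other a chain of two methylene carbons that ends in a methoxy group. The methoxy oxygen stands two carbons away from S1, bears no label and keeps both of its bonds through the step. The oxidant is `C[C:8](=[O:3])[O:2][OH:5]`. Its carbon C8 carries a methyl group, a double bond to O3 and a single bond to O2. O2 is joined to O5, and O5 carries H5. O5 is the end oxygen of that chain, and O3 is the oxygen of the carbonyl group on the same carbon. Five of the six named atoms belong to the peracid, and S1 is the one reacting atom of the sulfide. O5 passes from the peracid to S1 and hands H5 over to O3. On the carbon, C8-O3 drops to a single bond and O2-C8 rises to a double bond. The products are `COCC[S@:1](C)=[O:5]` and `C[C:8](=[O:2])[OH:3]`. New in the first is O5 on S1, drawn with a double bond, with one configuration drawn at sulfur. New in the second is the former H5 on O3, with O2 as the doubly bonded oxygen on C8. Barriers from the separated molecules, in electronic energy, in the gas phase, on geometries optimised at B3LYP-D3(BJ)/def2-SVP. The barrier of this step: 8.6 kcal/mol at B3LYP/def2-SVP; 4.7 kcal/mol at B3LYP-D3(BJ)/def2-SVP; the move, -3.9 kcal/mol. Over 69 steps of the class, computed alike, that change has a median of -3.8 kcal/mol; its middle eight tenths run from -5.6 kcal/mol to -3.2 kcal/mol: this step lies inside that span. In eight of ten or more of these steps the class's median, added to the barrier at B3LYP/def2-SVP, gave the barrier at B3LYP-D3(BJ)/def2-SVP to within 1.8 kcal/mol: on a next step of the class computed alike allow for that much. For this step too the sum came within the allowance: 4.8 kcal/mol, 0.1 kcal/mol from its barrier at B3LYP-D3(BJ)/def2-SVP; with nothing added the two barriers lie 3.9 kcal/mol apart; this step is one of the 69 steps counted.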